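Let us read this molecule before we ask anything of it. The reactant is `C[C@@H](O)CCC=O`, and with labels on the reacting atoms it is `O[C@@H](CC[CH:9]=[O:6])[CH3:3]`. At one end of the chain you find an aldehyde group, carbon C9 doubly bonded to oxygen O6. At the other end you find a methyl group, carbon C3, and H3 is one of its hydrogens. C3 hangs on a carbon that carries a hydroxyl group, and two methylene groups link that carbon to C9. The product is `O[C@H]1CC[C@H](O)C1`, a five-membered carbon ring with two hydroxyl groups.

Which bonds must change? C3-C9 forms and closes the ring. O6-H3 forms and gives the second hydroxyl group. C3-H3 breaks. C9-O6 drops to a single bond. At the transition state the reacting atoms C3, H3, O6 and C9 make up a ring of four atoms.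

What would you say from the structures alone? A forecaster who saw only the structures reasoned that the methyl group has no neighbouring double bond to help it give up its hydrogen. It reasoned that the nearby hydroxyl group would do nothing for the breaking bond, so the barrier should be that of cleaving an unactivated carbon-hydrogen bond. The forecaster judged the bonds traded and the bonds won to be roughly in balance, so the transition state should be central. The forecaster thought of the oxygen as the electron-rich partner and expected the hydrogen to move ahead of the ring closure. C3-H3 would then change before C3-C9, and the path would run in two stages.

Now let us walk the path. Two conventions are needed: unless something else is named, an energy here is an electronic energy at B3LYP-D3(BJ)/def2-SVP in the gas phase, and a barrier is counted from the minimum at the reactant end of the path, and bond orders are Wiberg bond orders in the IAO basis.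

Stop on the climb and look at where H3 stands between C3 and O6, and at the gap between the two carbons: 49% into the stretch of the path in which the bonds change, the electronic energy at B3LYP-D3(BJ)/def2-SVP in the gas phase stands at 71.0 kcal/mol above the minimum at the reactant end of the path; C3-C9 is 2.01 Å long (bond order 0.19), O6-H3 is 1.62 Å long (0.02), C3-H3 is 1.12 Å long (0.60).

Where does the top lie? The transition state comes at 65% of the stretch of the path in which the bonds change. For the height of that top the calculation gives a barrier in electronic energy above the minimum at the reactant end of the path at B3LYP-D3(BJ)/def2-SVP in the gas phase that comes to 85.8 kcal/mol. A second functional on the same geometry yields a barrier in electronic energy above the minimum at the reactant end of the path at ωB97M-V/def2-TZVP//B3LYP-D3(BJ)/def2-SVP in the gas phase that comes to 83.8 kcal/mol. On that height, the blind forecast of 75.0 kcal/mol for the barrier in electronic energy above the minimum at the reactant end of the path at B3LYP-D3(BJ)/def2-SVP in the gas phase lies 10.8 kcal/mol under the calculated value. As to the place of the saddle point, the blind forecast that the transition state would be central holds: judged by how far the bond changes have come, the transition state is central.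

How do the three bonds stand against one another at the top? C3-H3 is further along than C3-C9 at the transition state, and C3-H3 is further along than O6-H3 at the transition state. Along the whole stretch, C3-H3 is half changed at 55% of the stretch of the path in which the bonds change, while C3-C9 is half changed at 67% of that stretch. Turning to the sequence: the blind forecast that C3-H3 would change before C3-C9 along the path has the numbers leaning in its favour: they put C3-H3 ahead, though not by enough on every measure for a firm call.

Go on towards the product end and look again at the same three distances, with H3 now beside the oxygen: 94% into the stretch of the path in which the bonds change, the electronic energy at B3LYP-D3(BJ)/def2-SVP in the gas phase stands at 43.1 kcal/mol above the minimum at the reactant end of the path; C3-C9 is 1.90 Å long (bond order 0.88), O6-H3 is 0.98 Å long (0.79), C3-H3 is 1.98 Å long (0.01).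

That leaves the form of the path as a whole. The blind forecast that the path would run in two stages does not hold: the path runs in one stage.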